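`O=[C:1]1[CH:3]=[C:7](c2ccoc2)[C@@H:4]1Cl`

One bond has to be broken: C1-C4 breaks. No pair of atoms that starts apart ends up joined. C1-C3 rises to a double bond, C7-C4 rises to a double bond, and C3-C7 drops to a single bond. That is the whole job, and everything else on the molecule is carried along.

The starting material is `O=C1C=C(c2ccoc2)[C@@H]1Cl`, a ketone whose carbonyl carbon sits in a four-membered all-carbon ring that also holds one carbon-carbon double bond. With the atoms labelled it reads `O=[C:1]1[CH:3]=[C:7](c2ccoc2)[C@@H:4]1Cl`. Going round the ring, C1 is the carbonyl carbon. Its neighbour on one side is C3, which carries one hydrogen. Its neighbour on the other side is C4, which carries one hydrogen and a chlorine and is the one stereocentre drawn. C7 stands between C3 and C4 and carries the only other substituent, a furan ring attached through a carbon that is not next to the furan oxygen. The chlorine and the furan ring therefore sit on neighbouring ring atoms.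

The product is `O=C=C/C(=C\Cl)c1ccoc1`, labelled `O=[C:1]=[CH:3]/[C:7](c1ccoc1)=[CH:4]\Cl`, and it is an isomer of the starting material: nothing leaves and nothing is added. The four-membered ring is gone, and the furan ring is the only ring left. At one end of the new chain stands a ketene unit, made up of the oxygen, C1 and C3, with C3 still carrying its hydrogen. C7 still holds the furan ring and now sits at the branch point of the chain. C4 is the alkene end, still carrying its chlorine and its hydrogen, and it is no longer a stereocentre.

A card of this reaction's class is counted over 59 reactions that we have computed ourselves, each with a path that joins its two ends; each is, as drawn, an electrocyclic ring opening of a cyclobutenone to a vinylketene; all of them have an aryl or hetaryl group as their varied group. At ωB97M-V/def2-TZVP//B3LYP-D3(BJ)/def2-SVP in the gas phase, all energies are electronic; a barrier counts from the minimum at the reactant end of the path. On the card the middle eight tenths of the barriers run from 24.1 kcal/mol to 37.2 kcal/mol, around a median of 29.2 kcal/mol. How far such an estimate carries, the members show: left out in turn and given the median of the others, they are missed by 4.5 kcal/mol on the mean; for 20% of them the estimate lies within two kcal/mol. The card's estimate for this reaction, made without it, comes to 29.1 kcal/mol. Its calculated barrier is 34.5 kcal/mol. This barrier lies inside the span in which eight of ten of the card's barriers lie. The estimate missed by 5.4 kcal/mol, too low; that is larger than the card's mean error of 4.5 kcal/mol. At the saddle point, C1-C4: between 2.11 Å and 2.17 Å in eight of ten of the card's reactions, 2.13 Å by the card's estimate, 2.16 Å in the calculation. As judged by how far its bonds have changed, the saddle point is late.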